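The groups at the reacting atoms can be read directly from the reaction as drawn: `C=CC[N:5]=[N+:4]=[N-:6].c1coc([C:8]#[CH:2])n1>>C=CC[n:5]1[n:4][n:6][c:8](-c2ncco2)[cH:2]1`. In the azide `C=CC[N:5]=[N+:4]=[N-:6]` the chain of three nitrogens runs N5, N4, N6. N5 carries the allyl group through its methylene carbon, N4 stands in the middle with a formal positive charge, and N6 is the unsubstituted end with a formal negative charge. In the alkyne `[CH:2]#[C:8]c1ncco1` the two reacting carbons bear different groups. C2 is the terminal carbon and carries one hydrogen, while C8 carries an oxazole ring, attached through the ring carbon that lies between the ring oxygen and the ring nitrogen.

As drawn, from left to right, this step is a 1,3-dipolar cycloaddition of an azide to an alkyne.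

Two new bonds join the partners, and each runs from an end of the azide chain to a carbon of the alkyne. N5-C2 forms between the allyl-bearing nitrogen and the hydrogen-bearing carbon. N6-C8 forms between the unsubstituted nitrogen and the oxazole-bearing carbon. No bond breaks outright in this step. The bonds within the two reacting units stay in place as ring bonds: N5-N4 and N4-N6, drawn as double bonds in the azide, and C2-C8, drawn as a triple bond in the alkyne, all belong to the ring of the product. That ring, in `C=CC[n:5]1[cH:2][c:8](-c2ncco2)[n:6][n:4]1`, is a triazole of five atoms, in the order N5, N4, N6, C8, C2. C2 stands between the two substituted ring atoms, N5 and C8, and still carries its hydrogen. The formal charges of the azide are absent from the product as drawn. The allyl group stays on N5 with its carbon-carbon double bond intact, and the oxazole ring stays on C8. Neither group holds an atom of the bonds that change, though each is attached directly to a reacting atom. At the saddle point N5, N4, N6, C8 and C2 form a ring of five reacting atoms.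

Counted from the complex of the two partners, the energies are electronic, at B3LYP-D3(BJ)/def2-SVP in the gas phase; how far a bond has come is measured by the share made of its change in Wiberg bond order from end to end of the path. 18.7 kcal/mol is the barrier, -72.5 kcal/mol the reaction energy. The saddle point in numbers: N5-C2 2.11 Å (bond order 0.31) and N6-C8 2.30 Å (bond order 0.25). At the saddle point the two forming bonds have come 21% of their way on the mean; its class, 156 steps computed alike, has a median of 22%, with eight of ten from 21% to 24%: this step lies at the lower edge of that span, within a point of its end. Of these steps the half with a reaction energy of -66.5 kcal/mol or under has its saddle points at a median of 21%, the other half at 22%: within a point of each other: in this class the two halves do not part; this step is of the more downhill half. Over 159 classes computed alike the classes' saddle points lie at a median of 26% in the most downhill third of the classes, by their median reaction energies (-108.0 kcal/mol to -34.6 kcal/mol), of 39% in the middle third and of 51% in the third at the uphill end (-9.5 kcal/mol to +38.3 kcal/mol); this step's class, at -66.5 kcal/mol, stands in the first third; for related steps textbooks know this direction, the more downhill the earlier the saddle point, as the Hammond postulate. On a next step of this step's class allow for 2 points to either side of the class's median: eight of ten or more of its steps lie within that.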